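How high is the barrier in each of these molecules? I have only the drawings to start from, and I read them one at a time. Behind both energies and geometries stands OrbMol v2 (a neural network potential). I begin at the first structure.

Here is `n1c(C(C)(C)C)c2c(C(NCC(c3cc[c:8]([c:4](-[c:3]4[c:7](ccc[cH:5]4)[O:1]C)[cH:6]3)OC)=N2)=O)n1CCCO`, compound P. Two benzene rings meet at C3-C4. The carbon next to C6 carries a seven-membered ring with an amide link in it. That ring is fused to a pyrazole, which holds a tert-butyl group and a hydroxypropyl chain. Around C3-C4 of compound P, C5 bears a hydrogen, C7 bears a methoxy group, C6 bears a hydrogen and C8 bears a methoxy group.

Next comes `[c:15]1([cH:13]cc(c[c:14]1OC)OC)-[c:16]1[c:12]2[o:10]c(n(CC(O)=O)c2cc[cH:11]1)=O`, compound Q. The bond C16-C15 joins a benzene ring to the benzene half of a fused pair of rings. The other half is a five-membered ring containing O10, and its nitrogen carries an acetic acid arm. A methoxy group sits opposite C15 on its ring. Of the four atoms beside the axis of compound Q, C11 bears a hydrogen, C12 belongs to a fused ring, C13 bears a hydrogen and C14 bears a methoxy group.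

Last is `FC(F)(F)c1ccc(cc1)NC(c1cc[c:20]([c:23](-[c:17]2[c:21](OC)ccc[c:24]2[O:22]C)[cH:19]1)[O:18]C)=O`, compound R. The bond C23-C17 joins two benzene rings. The carbon next to C19 carries an amide arm, which ends in a phenyl ring with a trifluoromethyl group. Of the four atoms beside the axis of compound R, C20 bears a methoxy group, C19 bears a hydrogen, C21 bears a methoxy group and C24 bears a methoxy group.

In each the step is the passage of two linked aromatic rings through one plane. How do the barriers rank? I walk one ring past the other and read the edges in turn.

I start with the first structure again. At the top C7 of compound P faces C6 and C5 faces C8. At the outset the angle between the two ring planes of compound P is about 55°, at the top 1°, at the finish about 55°. At the top, where C7 of compound P meets C6, O1···H6 is down to 1.90 Å.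

I move to the fused system. In the flat form of compound Q C12 lines up with C13, and C11 with C14. At the top the angle between the two ring planes of compound Q comes to 0°; it is about 50° at the outset and about 50° at the finish. On the edge where C12 of compound Q faces C13, the closest contact at the top is O10···H13 at 2.02 Å.

I finish with the methoxy-lined pair of rings. At the top C20 of compound R faces C24 and C19 faces C21. At the top the twist about C23-C17 of compound R comes to 8°; it is about 70° at the outset and about 70° at the finish. At the top, where C20 of compound R meets C24, O18···O22 is down to 2.41 Å.

Energies are gas-phase electronic energy, counted from the starting form. I locate a saddle point 9.8 kcal/mol above the start for compound P and a saddle point 4.7 kcal/mol above the start for compound Q. I then count a climb of 28.9 kcal/mol to the saddle point for compound R. One starting conformer of each molecule was followed. The end of compound P lies at 0.0 kcal/mol against the start, which counts as level. A single saddle point was located per molecule, and more may exist. The end minus the start of compound Q is 0.1 kcal/mol, too little to call one the lower. The potential approximates ωB97M-V with def2-TZVPD. The end minus the start of compound R is 0.1 kcal/mol, too little to call one the lower. The barriers rise in the order compound Q, compound P, compound R. I look back once at the arms and chains in the drawings. These molecules differ in more than the groups beside the axis.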